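In `[CH3:7][OH:6].c1ccc(/[N:5]=[CH:9]/c2cccnc2)cc1>>[CH2:7]=[O:6].c1ccc([NH:5][CH2:9]c2cccnc2)cc1` the bonds to make and break are these: H7-C9 forms, H6-N5 forms, H7-C7 breaks, O6-H6 breaks. As drawn, from left to right, this step is an uncatalysed transfer of two hydrogens from an alcohol to an imine.

The alcohol is methanol, `[CH3:7][OH:6]`: C7 carries three hydrogens, H7 among them, and is singly bonded to O6, and O6 carries H6. The imine is `[CH:9](=[N:5]\c1ccccc1)/c1cccnc1`. Its C9 is doubly bonded to N5 and carries one hydrogen of its own plus a pyridine ring, joined through the ring carbon two bonds away from the ring nitrogen. N5 carries a phenyl ring. On the product side stand formaldehyde, `[CH2:7]=[O:6]`, and an amine, `c1ccc([NH:5][CH2:9]c2cccnc2)cc1`. Each of the four molecules is neutral as drawn. H7 passes from C7 to C9, and H6 passes from O6 to N5. The two hydrogens leave neighbouring atoms of methanol and arrive on neighbouring atoms of the imine. C7-O6 rises to a double bond, and C7 is left with two hydrogens. O6 in formaldehyde carries no hydrogen, and its one partner is C7. C9-N5 drops to a single bond. In the amine, N5 carries the phenyl ring, the former H6 and C9, and C9 is now a methylene carbon between N5 and the pyridine ring, with the former H7 beside its original hydrogen.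

Only the level of the energy changes: the geometries are those of B3LYP-D3(BJ)/def2-SVP; the comparison is of electronic energies in the gas phase; a reaction energy is the difference between the separate, relaxed molecules of the two sides. This step's reaction energy reads -0.5 kcal/mol at B3LYP-D3(BJ)/def2-SVP and 2.3 kcal/mol at B3LYP-D3(BJ)/def2-TZVP: the reaction energy shifts by +2.8 kcal/mol; the reaction energy's sign turns between the two levels. For this class (168 counted steps), the median shift is +2.1 kcal/mol and eight of ten fall between +1.2 kcal/mol and +3.2 kcal/mol; this step is among those counted and lies inside that span. As to a further step of the class, add 2.1 kcal/mol to its reaction energy at B3LYP-D3(BJ)/def2-SVP to estimate the one at B3LYP-D3(BJ)/def2-TZVP, allowing 1.1 kcal/mol (how far the span above reaches from its median); that margin is on the change of level alone. Worked on this step, -0.5 kcal/mol plus 2.1 kcal/mol makes 1.6 kcal/mol; the value computed at B3LYP-D3(BJ)/def2-TZVP is 2.3 kcal/mol, 0.7 kcal/mol away, inside the margin.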